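Of the new carbon-carbon bonds in this step, which one is the shorter at the transition state? We put the reaction on the board: `O=C(NO)/[CH:4]=[CH:2]/c1ccc(OCc2ccccc2)cc1.C1[CH:3]=[CH:6][CH:1]=[CH:5]1.FC(F)(F)c1cc(NC(=S)Nc2cc(C(F)(F)F)cc(C(F)(F)F)c2)cc(C(F)(F)F)c1>>O=C(NO)[C@H:4]1[C@H:2](c2ccc(OCc3ccccc3)cc2)[C@H:3]2C[C@@H:5]1[CH:1]=[CH:6]2.FC(F)(F)c1cc(NC(=S)Nc2cc(C(F)(F)F)cc(C(F)(F)F)c2)cc(C(F)(F)F)c1`. The reaction is a Diels-Alder reaction of an unsaturated carbonyl compound with a thiourea beside it.

We read the labels slowly. In the substrate, C4 and C2 are the alkene carbons. C4 carries the carbonyl group, whose nitrogen bears a hydroxyl group, and C2 carries the benzene ring with the benzyloxy group at its far side. In the cyclopentadiene, C3=C6 and C1=C5 are the double bonds, C6-C1 is the single bond between them, and C3 and C5 are both joined to the methylene carbon of the ring. The diaryl thiourea stands on both sides of the arrow as drawn, with trifluoromethyl groups on each of its aryl rings.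

Now we compare the two sides. In the product, C2-C3 and C4-C5 are new bonds. C4-C2, C3-C6 and C1-C5 each drop to a single bond, and C6-C1 turns into a double bond.

So we have questions for the saddle point. Does the carbon with the aryl ring or the carbon with the carbonyl group stand closer to its partner? How far has each bond changed there? A neural network potential named OrbMol v2 yielded both geometries and energies. The potential was fitted to ωB97M-V with def2-TZVPD. A small network trained on like steps at the potential's target DFT level corrected both geometries and energies.

We look at the transition state, and C2-C3 at the transition state, 2.11 Å, is shorter than C4-C5, 2.29 Å. Beside that picture we set the product, with C2-C3 of length 1.57 Å at the product end of the path and C4-C5 measuring 1.57 Å at the path's end.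

For how far each bond has changed we turn to bond orders, and the Wiberg bond orders were computed with GFN2-xTB. The new bonds carry a bond order of 0.36 for C2-C3 at the transition state and a bond order of 0.27 for C4-C5. The alkene of the substrate shows a bond order of 1.39 for C4-C2. The ring of the cyclopentadiene shows a bond order of 1.42 for C3-C6, a bond order of 1.41 for C6-C1 and a bond order of 1.48 for C1-C5.

How high does the barrier lie, and where does the step end? For that we need energies, and barriers count from the starting minimum, as gas-phase electronic energy; in that minimum the molecules lie together as one complex. The calculation places this step at an activation barrier of 20.3 kcal/mol. The step closes with a reaction energy that comes to -19.8 kcal/mol from one end of the path to the other, where the products stay together as one complex. The barrier starts from a single conformer and arrangement of the partners, and a lower one is not ruled out. Not drawn is a hydrogen bond at all three points, from a hydrogen on nitrogen of the diaryl thiourea to a carbonyl oxygen. The carbonyl group on the alkene lies away from the diene (exo), and the other approach is not told here.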